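The two molecules are a fluorine-bearing butadiene and an aldehyde that carries an isopropyl group: `F/[CH:7]=[CH:6]/[CH:9]=[CH2:2].CC(C)[CH:5]=[O:3]>>CC(C)[C@@H:5]1[CH2:2][CH:9]=[CH:6][C@@H:7](F)[O:3]1`. As drawn, they join into a six-membered ring that holds one oxygen atom and one carbon-carbon double bond. Two bonds form, C2-C5 and C7-O3, and none breaks. In the calculation, the reactant end of the path is one complex in which the two partners lie side by side.

In the order reactant end of the path, transition state, product end, the bonds that change have these Wiberg orders (IAO basis, at B3LYP-D3(BJ)/def2-SVP): C2-C5 0.01, 0.46, 1.00; C7-O3 0.01, 0.32, 1.02; C9-C6 1.10, 1.42, 1.91; C2-C9 1.89, 1.43, 1.03; C6-C7 1.80, 1.41, 1.00; C5-O3 1.90, 1.44, 0.92. C2-C5 joins the methylene end of the diene to the carbonyl carbon, and C7-O3 joins the fluorine-bearing carbon to the carbonyl oxygen; of the bonds that form or break, C2-C5, which forms, has come furthest at the transition state, 46% of its change in bond order, and C7-O3, which forms, least, 31%. A synchronicity of 1 would mean that the bonds that form or break (C2-C5 and C7-O3) have all gone through the same share of their change in bond order at the transition state; it is 0.80, and the bonds that only change their order are not counted in it.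

Atom by atom, the IAO charge, at B3LYP-D3(BJ)/def2-SVP, in e at the reactant end of the path, the transition state, the product end: C2 -0.30, -0.30, -0.26; C9 -0.12, -0.08, -0.12; C6 -0.21, -0.22, -0.19; C7 0.16, 0.30, 0.35; C5 0.28, 0.17, 0.10; O3 -0.39, -0.46, -0.39. C5 is the aldehyde carbon, bonded to the isopropyl group and to O3, and on the way to the transition state C5 has become more negative by 0.11 e: the largest such shift among the labelled atoms. C7 is the diene carbon that bears fluorine and has C6 as its neighbour in the chain, and the largest shift toward positive charge among the labelled atoms on the way to the transition state is C7's: 0.14 e. Added up over the changing bonds that end at one atom, the Wiberg orders at the reactant end of the path, at the transition state and at the product end come to: C5 (C2-C5 and C5-O3): 1.91, 1.90, 1.92, the same within 0.10 at all three; C7 (C7-O3 and C6-C7): 1.81, 1.73, 2.02, at the transition state neither lowest nor highest by as much as 0.10.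

The reacting atoms form a ring of six atoms at the exo transition state, and the computed path through it to the C2-C5 and C7-O3 bonds has a barrier in electronic energy above the separated molecules at ωB97M-V/def2-TZVP//B3LYP-D3(BJ)/def2-SVP in the gas phase that comes to 24.2 kcal/mol.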